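`C=[C:9](/[C:5](C)=[CH:6]\C)[NH2:3]`

Your two bonds to watch are N3-C6 and C5-C6, in this reaction: `C=[C:9](/[C:5](C)=[CH:6]\C)[NH2:3]>>C=[C:9]1[C-:5](C)[C@H:6](C)[NH2+:3]1`. A class here gathers steps in which the same bonds change; in this step a carbon-nitrogen bond forms and a carbon-carbon double bond becomes a single bond; its fellow members are steps that start from one molecule, from a public data set, recomputed here. The sorting looks at the changing bonds and at which of them share an atom, at nothing beyond in the molecule; the members hold up to 10 non-hydrogen atoms.

What do you have on the left? A single open-chain diene with no charge. Its terminal methylene group is double-bonded to C9, and C9 carries the amino group through N3. C9 is joined by a single bond to C5, C5 carries a methyl group, and C5 is double-bonded to C6. And C6? It carries one hydrogen and a second methyl group. Where does the nitrogen stand relative to its partner? N3 sits on C9, and C6 lies two bonds from C9 along the chain. The new bond N3-C6 forms, and C5-C6 drops to a single bond. What is new on the right? A four-membered ring of N3, C9, C5 and C6, with the methylene group outside it on C9. N3 now bears two hydrogens and a formal positive charge. C5 bears a formal negative charge. C6 now bears N3 and is a stereocentre, drawn with one defined configuration.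

Both barriers count from the minimum at the reactant end of the path, at B3LYP-D3(BJ)/def2-SVP in the gas phase, with geometries and harmonic frequencies of that level; in this class one molecule passes through the saddle point. The zero-point energy is the vibrational energy left at absolute zero; the saddle point's share less the starting point's is added to the electronic barrier. For this step the calculation gives 67.8 kcal/mol in electronic energy and 65.8 kcal/mol with zero-point energy: its correction is -2.0 kcal/mol. Over 77 counted steps of the class: a median correction of -2.0 kcal/mol, -2.7 kcal/mol to -1.3 kcal/mol for four in five; this step's correction lies inside that range. With only the electronic barrier of a further step in hand: take off 2.0 kcal/mol, keep 0.7 kcal/mol as margin; at least four of five counted steps lay inside. Here: 65.8 kcal/mol with the median correction, 65.8 kcal/mol by the calculation: 0.0 kcal/mol apart, inside the margin.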